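Let us read this one from the structures, as you would at the board. Here is the reaction as drawn: `CCS[Si:9]C.C1CC1[SiH3:1]>>CCS[Si@H:9](C)[SiH2:1]C1CC1`. Look at Si9: it carries a methyl group and an ethyl group attached through sulfur, and those two groups are all it has. Now look at Si1: it carries a cyclopropyl group, H1 and two other hydrogens. Which bonds change? Si9-Si1 forms, Si9-H1 forms, and Si1-H1 breaks. As drawn, from left to right, this step is an insertion of a silylene into the Si-H bond of a hydrosilane. The silylene in this step bears a group bonded through sulfur on its silicon.

So what do you want to know? How high is the barrier of this step? And when somebody quotes "the barrier", which number do they mean, given that one saddle point can carry several?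

Start with a convention: unless something else is named, an energy here is an electronic energy at ωB97M-V/def2-TZVP on geometries from B3LYP-D3(BJ)/def2-SVP in the gas phase and a barrier is counted from the separated molecules. For this step the calculation arrives at a barrier that comes to 6.5 kcal/mol in electronic energy above the separated molecules at ωB97M-V/def2-TZVP//B3LYP-D3(BJ)/def2-SVP in the gas phase.

What happens once you count zero-point energy? You now read a barrier that comes to 7.0 kcal/mol in electronic energy with zero-point energy above the separated molecules at ωB97M-V/def2-TZVP//B3LYP-D3(BJ)/def2-SVP in the gas phase. And enthalpy? There you have a barrier that comes to 6.6 kcal/mol in enthalpy above the separated molecules at ωB97M-V/def2-TZVP//B3LYP-D3(BJ)/def2-SVP in the gas phase. What about free energy? The calculation places the saddle point at a barrier that comes to 19.4 kcal/mol in free energy (harmonic, 1 atm) above the separated molecules at ωB97M-V/def2-TZVP//B3LYP-D3(BJ)/def2-SVP in the gas phase.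

Next come the low modes. The treatment after Grimme puts each vibration's entropy between that of a harmonic oscillator and that of a free rotor, the softer the vibration the closer to the rotor, while zero-point energy and enthalpy stay harmonic. With it you get a barrier that comes to 20.2 kcal/mol in free energy (low modes after Grimme, 1 atm) above the separated molecules at ωB97M-V/def2-TZVP//B3LYP-D3(BJ)/def2-SVP in the gas phase.

Can the standard state be changed as well? Yes, and the harmonic treatment then gives a barrier that comes to 17.5 kcal/mol in free energy (harmonic, 1 M) above the separated molecules at ωB97M-V/def2-TZVP//B3LYP-D3(BJ)/def2-SVP in the gas phase. Take the low modes after Grimme at that standard state and you arrive at a barrier that comes to 18.3 kcal/mol in free energy (low modes after Grimme, 1 M) above the separated molecules at ωB97M-V/def2-TZVP//B3LYP-D3(BJ)/def2-SVP in the gas phase.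

Now go back to electronic energy and change the level instead. Keeping the structures of the saddle point and of the minima on both sides as B3LYP-D3(BJ)/def2-SVP gave them, the barrier in electronic energy above the separated molecules in the gas phase is 6.7 kcal/mol at B3LYP-D3(BJ)/def2-SVP, 6.7 kcal/mol at B3LYP-D3(BJ)/def2-TZVP, 7.9 kcal/mol at M06-2X/6-31G(d) and 6.5 kcal/mol at ωB97M-V/def2-TZVP. Taken against the level that produced the geometries, in electronic energy in the gas phase, the change from B3LYP-D3(BJ)/def2-SVP to B3LYP-D3(BJ)/def2-TZVP//B3LYP-D3(BJ)/def2-SVP moves the barrier, counted from the separated molecules, by 0.0 kcal/mol: the two values count as about the same. In the other comparison, in electronic energy in the gas phase, the change from B3LYP-D3(BJ)/def2-SVP to M06-2X/6-31G(d)//B3LYP-D3(BJ)/def2-SVP raises the barrier, counted from the separated molecules, by 1.2 kcal/mol.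

And where does the step lead? The path ends with a reaction energy of -32.7 kcal/mol in electronic energy between the minima at the two ends of the path at ωB97M-V/def2-TZVP//B3LYP-D3(BJ)/def2-SVP in the gas phase. It also shows a reaction energy of -32.3 kcal/mol in electronic energy between the minima at the two ends of the path at B3LYP-D3(BJ)/def2-SVP in the gas phase.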